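Student: How near can somebody come to the transition state of this cycloaddition from the drawings alone?

Start with what the forecaster could see and what was hidden. It had the two drawn reactants, the drawn product, the list of bonds that change, and the name of the method. It had no energy, no distance and no bond order from the calculation.

The whole reaction reads `O=c1o[cH:3][cH:7][cH:4][cH:1]1.O=C1C[C:8](=[CH2:6])C(=O)O1>>O=C1C[C@@:8]2(C(=O)O1)[C@H:1]1C(=O)O[C@H:3]([CH:7]=[CH:4]1)[CH2:6]2`. To fix the names, partner A is `O=c1[cH:1][cH:4][cH:7][cH:3]o1`, which bears C1, C3, C4 and C7, and partner B is `[CH2:6]=[C:8]1CC(=O)OC1=O`, which bears C6 and C8. In partner A the four labelled carbons form a chain through the ring, C3 to C7 to C4 to C1. C3 is bonded to the ring oxygen and C1 to the carbonyl carbon of the lactone. In partner B the methylene carbon C6 is doubly bonded to C8, and C8 also carries a carbonyl carbon of the anhydride and the methylene group of that ring. In the product C1-C8 forms and C3-C6 forms, so a new six-membered ring closes. C4-C7 rises to a double bond. C8-C6 drops to a single bond.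

Now the reasoning. The forecaster reasoned that C6 would be the electrophilic end of the double bond, conjugated as that bond is with a carbonyl group. It mistook C3, next to the ring oxygen, for the nucleophilic end of the chain, which in partner A is C1, and so expected C3 to attack C6 first. The forecaster thought that the bond to C8 would trail, since C8 becomes a quaternary carbon and since the growing negative charge would rest on the neighbouring carbonyl group. From this it expected two unequal distances at the saddle point, with C3-C6 the shorter one. On the barrier, the forecaster argued that partner A should have to give up its cyclic delocalisation and that the substitution at C8 should add to the cost. It assumed that the complex of the two molecules would be weakly bound, so that counting from it should cost little extra. The forecaster judged that one advanced bond and one scarcely started bond would average out to a central transition state.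

What does the calculation give? At the saddle point it finds C1-C8 at 2.53 Å and C3-C6 at 1.97 Å at the transition state. For the bond orders a convention is needed: by bond order is meant the Wiberg bond order in the IAO basis, by charge the IAO charge, at B3LYP-D3(BJ)/def2-SVP. With that, the bond order of C3-C6 at the transition state, 0.51, is larger than that of C1-C8, 0.24. Averaged over both new bonds, the two forming bonds have made 39% of their change in bond order on average at the transition state. As for the course of the reaction, along the path the bonds change in one stage, and along the path C3-C6 changes before C1-C8.

For the energies another convention is needed: the level is ωB97M-V/def2-TZVP//B3LYP-D3(BJ)/def2-SVP in the gas phase and the energies are given in electronic energy, unless something else is named; a barrier is counted from the complex of the two partners. The calculation gives a barrier of 24.9 kcal/mol in electronic energy above the complex of the two partners at ωB97M-V/def2-TZVP//B3LYP-D3(BJ)/def2-SVP in the gas phase. From complex to product it gives a reaction energy of -20.2 kcal/mol in electronic energy between the minima at the two ends of the path at ωB97M-V/def2-TZVP//B3LYP-D3(BJ)/def2-SVP in the gas phase.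

Now the guesses, one at a time. On the bond at the substituted carbon, the blind forecast of 2.58 Å for C1-C8 at the transition state came out 0.05 Å too long, which counts as a hit. On the bond at the methylene end, the forecast of 2.10 Å for C3-C6 came out 0.13 Å too long, which counts as a hit. On the height of the climb, the blind forecast of 23.0 kcal/mol for the barrier in electronic energy above the complex of the two partners at ωB97M-V/def2-TZVP//B3LYP-D3(BJ)/def2-SVP in the gas phase came out 1.9 kcal/mol too low, which counts as a hit. On where the saddle point lies along the path, the blind forecast that the transition state would be central does not hold: the transition state is early.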